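`C[c:4]1[n:3][n:5][cH:8][n:11][n:1]1.CC(=O)[C:2]#[CH:7]`

Look for the two bonds you have to make, C4-C2 and C8-C7, in this reaction, and ask what has to break: `C[c:4]1[n:3][n:5][cH:8][n:11][n:1]1.CC(=O)[C:2]#[CH:7]>>CC(=O)[C:2]1=[CH:7][C@@H:8]2[N:5]=[N:3][C@@:4]1(C)[N:1]=[N:11]2`.

As drawn, from left to right, this step is a Diels-Alder reaction of an azine with an alkyne.

What stands on the left? One molecule is a tetrazine, a six-membered ring of four nitrogens, N1, N3, N5 and N11, and two carbons, C4 and C8. The other is an alkyne, with C2 and C7 joined by a triple bond. What sits at the reacting atoms? C4 carries a methyl group and C8 a hydrogen; C2 carries an acetyl group and C7 a hydrogen. Now pair them up: C4-C2 joins the methyl-bearing ring carbon to the acetyl-bearing alkyne carbon, and C8-C7 joins the two carbons that bear hydrogen. And what breaks? No two atoms bonded on the left come apart. Bond orders change instead: C2-C7 is a double bond on the right, C4-N1, C4-N3, N11-C8 and N5-C8 each drop to a single bond, and N1-N11 and N3-N5 each rise to a double bond. What do you have on the right? A single bicyclic molecule, with C4 and C8 as its bridgeheads, linked by three bridges of two atoms each: C2 and C7, N3 and N5, N1 and N11.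

Both reaction energies are differences between the separate, relaxed molecules of the two sides, product side less reactant side; in this class two molecules become one; geometries, harmonic frequencies and energies are all computed at B3LYP-D3(BJ)/def2-SVP in the gas phase; free energies are for ideal gases at 298.15 K, each species at 1 atm; the entropy term of a correction is minus that temperature times the change of entropy, so a loss of entropy gives it a plus sign. This step's reaction energy is -44.4 kcal/mol in electronic energy and -25.2 kcal/mol in free energy: a correction of +19.2 kcal/mol. The entropy term alone comes to +16.8 kcal/mol: the product is one molecule where two moved and turned freely, and that motion is now vibration; zero-point energy and thermal enthalpy make up the other +2.4 kcal/mol of the correction. Over all 30,148 computed steps in which two molecules become one, whatever their class, none larger than 28 non-hydrogen atoms, the correction has a median of +18.1 kcal/mol, and four in five lie between +16.0 kcal/mol and +19.8 kcal/mol; without a class to go by, the rule by the count of molecules gives the estimate: the electronic reaction energy plus 18.1 kcal/mol, with a margin of 2.1 kcal/mol. That count is mostly of cycloadditions, though, and a whole class of any kind can lie outside its margin, often at about 15 kcal/mol. The 182 steps counted for this class have their median correction at +17.7 kcal/mol, and four in five of the corrections lie between +15.7 kcal/mol and +19.3 kcal/mol; this step's own correction lies inside that range. To estimate the reaction energy in free energy of a further step of this class, add 17.7 kcal/mol to its electronic reaction energy and allow a margin of 2.0 kcal/mol (how far that range reaches from its median: at least four in five of the counted steps stay within that margin); the margins told here describe the correction's spread, not the reaction energy's accuracy. On this step, by the count of molecules alone, -44.4 kcal/mol plus 18.1 kcal/mol gives -26.3 kcal/mol, which lies 1.1 kcal/mol from the computed -25.2 kcal/mol: inside the count's margin of 2.1 kcal/mol. Worked with the class's median, -44.4 kcal/mol plus 17.7 kcal/mol comes to -26.7 kcal/mol, which lies 1.5 kcal/mol from the computed -25.2 kcal/mol, inside the class's margin of 2.0 kcal/mol; on this step the rule by the count of molecules is the closer of the two.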